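The forecaster thought of a ring closure as soon as it saw the two molecules. I retell its reasoning before I touch a number.

I start with what is drawn. Partner A is `[CH2:8]=[CH:7]/[CH:2]=[CH:1]/SC`, which bears C1, C2, C7 and C8, and partner B is `[CH2:5]=[CH:6]C(=O)OC`, which bears C5 and C6. Two new bonds are needed. C8-C5 forms. C1-C6 forms. The methylthio group stands on C1. The ester group stands on C6. C8 and C5 are plain methylene ends. The product is a six-membered ring with one double bond, and it carries the two groups on neighbouring carbons. At the saddle point the reacting atoms form a ring of six atoms, in the exo shape and with the ester carbonyl group s-cis to the C5-C6 double bond.

Now the forecast. The forecaster reasoned that the sulfur lone pair would push electron density along the four-carbon chain toward C8. It reasoned that the ester group would pull density out of the double bond and make C5 the most electrophilic site. The forecaster concluded that these two ends should find each other readily. C8-C5 was therefore expected to be the shorter of the two contacts at the saddle point. C1-C6 was expected to stay longer, since the forecaster thought of it as the bond between the two carbons that each carry a group. For the barrier, the forecaster argued that the sulfur should keep the enthalpic part moderate. It reasoned that joining two free molecules into one would add an entropic cost on top. As to position, the forecaster pictured a saddle point with both new bonds still long and the ring not yet closed, one that should sit near the reactant side.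

That is all I take from it. Now I go through the calculation item by item.

I take the geometry as my starting question. How close are the two methylene ends? The optimised saddle point has C8-C5 measuring 2.00 Å at the transition state. On this distance, the forecast of 2.12 Å for C8-C5 is 0.12 Å longer than the calculated value and counts as a hit.

Then the other contact, the one between the two carbons with groups. The same structure shows C1-C6 measuring 2.62 Å. The forecast of 2.42 Å for C1-C6 is 0.20 Å shorter than the calculated value.

For reference I note where both distances end. The ring, once closed, has C8-C5 measuring 1.53 Å at the product end of the path and C1-C6 measuring 1.54 Å.

Lengths are one measure. Bond orders are another. One convention before I use them: the charges are IAO charges and the bond orders are of Wiberg's kind, in the IAO basis, at B3LYP-D3(BJ)/def2-SVP. By that measure, C8-C5 has made 49% of its change in bond order at the transition state. For its partner, C1-C6 has made 21% of its change in bond order. I also want the electron flow between the two molecules, and here partner A has given up 0.15 e of charge at the transition state. The orbital energies go with that direction of flow: the gap from the HOMO of partner B to the LUMO of partner A at B3LYP-D3(BJ)/def2-SVP, 6.7 eV, is larger than the gap from the HOMO of partner A to the LUMO of partner B at B3LYP-D3(BJ)/def2-SVP, 4.1 eV.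

Now the two bonds as a pair. In the computed bond orders, the two forming bonds have made 35% of their change in bond order on average at the transition state. Regarding where the saddle point sits along the path, the blind forecast that the transition state would be early holds: the saddle point is early.

Energies remain. I fix the convention once: unless something else is named, an energy here is a free energy (harmonic, 1 atm) at PBE0-D3(BJ)/def2-TZVP on geometries from B3LYP-D3(BJ)/def2-SVP in the gas phase, and a barrier is counted from the separated molecules. What does ring formation return? The calculation finds a reaction energy of -28.6 kcal/mol in free energy (harmonic, 1 atm) between the separate, relaxed molecules of the two sides at PBE0-D3(BJ)/def2-TZVP//B3LYP-D3(BJ)/def2-SVP in the gas phase. How high is the climb? It comes out as a 24.5 kcal/mol barrier in free energy (harmonic, 1 atm) above the separated molecules at PBE0-D3(BJ)/def2-TZVP//B3LYP-D3(BJ)/def2-SVP in the gas phase. Set against that number, the blind forecast of 26.5 kcal/mol for the barrier in free energy (harmonic, 1 atm) above the separated molecules at PBE0-D3(BJ)/def2-TZVP//B3LYP-D3(BJ)/def2-SVP in the gas phase lies 2.0 kcal/mol over the calculated value and counts as a hit.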